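`C[C:2]([C:3](=[O:6])[NH:9]O)=[CH2:7]`

Three groups sit on C2 in the reactant `[CH2:7]=[C:2](C)[C:3](=[O:6])[NH:9]O`: a methyl group, the methylene carbon C7, joined to C2 by a double bond, and the carbonyl carbon C3. C3 carries the oxygen O6 through a double bond and the nitrogen N9 through a single bond, and N9 bears one hydrogen and a hydroxy group. The molecule is a hydroxamic acid, with the alkene carbon C2 directly attached to its carbonyl carbon. It is neutral, and no formal charge stands on any atom. The step, with its reacting atoms labelled, is `C[C:2]([C:3](=[O:6])[NH:9]O)=[CH2:7]>>C[C:2](=[C:3]=[O:6])[CH2:7][NH:9]O`. A class means here the same pattern of bonds that form, break or change their order, between the same elements; its members are steps of two public data sets, computed anew.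

N9 stands on C3 on the left of the arrow and on C7 on the right, so N9-C3 breaks and N9-C7 forms in the same step. The nitrogen passes from one end of the three-carbon chain C3, C2, C7 to the other, and its hydroxy group and its hydrogen go with it. No hydrogen changes its atom: C7 keeps its two hydrogens, and the methyl group remains on C2. C2-C7 drops to a single bond and C3-C2 rises to a double bond. C3-O6 is drawn double on both sides of the arrow. The product `C[C:2](=[C:3]=[O:6])[CH2:7][NH:9]O` is a ketene: C3 now bears C2 and O6 alone, through two double bonds, C2 bears the methyl group and C7, and C7 is a saturated methylene carbon bearing N9, now the nitrogen of a hydroxylamine. At the saddle point four of the five labelled atoms, C2, C3, C7 and N9, form a ring; O6 is not among them.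

Barriers from the minimum at the reactant end of the path, in electronic energy, in the gas phase, on geometries optimised at B3LYP-D3(BJ)/def2-SVP. This step's barrier reads 56.6 kcal/mol at M06-2X/def2-TZVP and 55.5 kcal/mol at ωB97M-V/def2-TZVP, a move by -1.1 kcal/mol. The class's own record, 181 steps computed alike: a median move of -1.5 kcal/mol, eight of ten from -2.2 kcal/mol to -0.9 kcal/mol: this step lies inside that span. Add the class's median to a barrier at M06-2X/def2-TZVP: in eight of ten or more of these steps the sum lay within 0.7 kcal/mol of the barrier at ωB97M-V/def2-TZVP; on a next step of the class allow for as much. On this step itself 56.6 kcal/mol with the median added gives 55.1 kcal/mol, 0.4 kcal/mol from the 55.5 kcal/mol at ωB97M-V/def2-TZVP: within that allowance; with nothing added the two barriers lie 1.1 kcal/mol apart; this step is itself among the 181 steps counted.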